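What sits on the reacting atoms? The step as drawn is `O=[c:4]1[o:8][c:1](-c2ccccc2)[n:3][n:2]1-c1ccc(Br)cc1>>O=[C:4]=[O:8].Brc1ccc([N-:2][N+:3]#[C:1]c2ccccc2)cc1`. On the left stands a five-membered ring. A phenyl group sits on C1, a bromine-carrying phenyl group sits on N2, and C4, which lies between N2 and O8, carries an exocyclic oxygen. The step drawn here, read from left to right, is a loss of carbon dioxide from a 1,3,4-oxadiazol-2(3H)-one to a nitrile imine.

What has to give way? Two ring bonds must break: C1-O8 and N2-C4. On the right side, C4-O8 is one of the two double bonds of the carbon dioxide, and C1-N3 is drawn as a triple bond, with a negative charge on N2 and a positive charge on N3.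

That much the drawing tells. It leaves the questions open. How high is the barrier to this loss? And how far does that number differ from one level to another? A sceptic asks first where the geometries come from. The saddle point and the minima on both sides were optimised at B3LYP-D3(BJ)/def2-SVP, and each other level here is a single point on those geometries. The level is B3LYP-D3(BJ)/def2-SVP in the gas phase and the energies are given in electronic energy, unless something else is named; a barrier is counted from the reactant at its lowest located minimum.

What does each change of level do? First the basis set alone: going from B3LYP-D3(BJ)/def2-SVP to B3LYP-D3(BJ)/def2-TZVP//B3LYP-D3(BJ)/def2-SVP, in electronic energy in the gas phase, lowers the barrier, counted from the reactant at its lowest located minimum, by 2.9 kcal/mol. Next a second functional, in that same basis set: going from B3LYP-D3(BJ)/def2-SVP to PBE0-D3(BJ)/def2-TZVP//B3LYP-D3(BJ)/def2-SVP, in electronic energy in the gas phase, raises the barrier, counted from the reactant at its lowest located minimum, by 5.0 kcal/mol. Then a third functional, in the basis set of the geometry: going from B3LYP-D3(BJ)/def2-SVP to ωB97X-D/def2-SVP//B3LYP-D3(BJ)/def2-SVP, in electronic energy in the gas phase, raises the barrier, counted from the reactant at its lowest located minimum, by 8.0 kcal/mol. Now that third functional in the other basis set: going from B3LYP-D3(BJ)/def2-SVP to ωB97X-D/def2-TZVP//B3LYP-D3(BJ)/def2-SVP, in electronic energy in the gas phase, raises the barrier, counted from the reactant at its lowest located minimum, by 5.7 kcal/mol. One level remains, with a functional and a basis set of its own: going from B3LYP-D3(BJ)/def2-SVP to M06-2X/6-31G(d)//B3LYP-D3(BJ)/def2-SVP, in electronic energy in the gas phase, raises the barrier, counted from the reactant at its lowest located minimum, by 8.9 kcal/mol.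

A shift is a difference and nothing more, so what are the barriers themselves? The reference is a barrier of 53.3 kcal/mol in electronic energy above the reactant at its lowest located minimum at B3LYP-D3(BJ)/def2-SVP in the gas phase. For the first single point, the calculation has a barrier of 50.4 kcal/mol in electronic energy above the reactant at its lowest located minimum at B3LYP-D3(BJ)/def2-TZVP//B3LYP-D3(BJ)/def2-SVP in the gas phase. Next stands a barrier of 58.3 kcal/mol in electronic energy above the reactant at its lowest located minimum at PBE0-D3(BJ)/def2-TZVP//B3LYP-D3(BJ)/def2-SVP in the gas phase. The third functional brings a barrier of 61.3 kcal/mol in electronic energy above the reactant at its lowest located minimum at ωB97X-D/def2-SVP//B3LYP-D3(BJ)/def2-SVP in the gas phase. In its other basis set there is a barrier of 59.1 kcal/mol in electronic energy above the reactant at its lowest located minimum at ωB97X-D/def2-TZVP//B3LYP-D3(BJ)/def2-SVP in the gas phase. The remaining level yields a barrier of 62.3 kcal/mol in electronic energy above the reactant at its lowest located minimum at M06-2X/6-31G(d)//B3LYP-D3(BJ)/def2-SVP in the gas phase.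

One question is left: what separates the two sides of the drawn step? In the calculation, the same order of levels opens with a reaction energy of 43.5 kcal/mol in electronic energy between the separate, relaxed molecules of the two sides at B3LYP-D3(BJ)/def2-SVP in the gas phase. Then comes a reaction energy of 36.0 kcal/mol in electronic energy between the separate, relaxed molecules of the two sides at B3LYP-D3(BJ)/def2-TZVP//B3LYP-D3(BJ)/def2-SVP in the gas phase. Next stands a reaction energy of 45.2 kcal/mol in electronic energy between the separate, relaxed molecules of the two sides at PBE0-D3(BJ)/def2-TZVP//B3LYP-D3(BJ)/def2-SVP in the gas phase. The third functional brings a reaction energy of 50.4 kcal/mol in electronic energy between the separate, relaxed molecules of the two sides at ωB97X-D/def2-SVP//B3LYP-D3(BJ)/def2-SVP in the gas phase. In its other basis set there is a reaction energy of 43.2 kcal/mol in electronic energy between the separate, relaxed molecules of the two sides at ωB97X-D/def2-TZVP//B3LYP-D3(BJ)/def2-SVP in the gas phase. The remaining level yields a reaction energy of 51.6 kcal/mol in electronic energy between the separate, relaxed molecules of the two sides at M06-2X/6-31G(d)//B3LYP-D3(BJ)/def2-SVP in the gas phase.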